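As drawn, `C[Si](C)(C)C[C@@H:1]1[CH2:4][C:2](=O)[CH2:8]1>>C[Si](C)(C)C[CH:1]=[CH2:8].O=[C:2]=[CH2:4]` starts from the cyclobutanone `C[Si](C)(C)C[CH:1]1[CH2:4][C:2](=O)[CH2:8]1`, whose carbon C2 carries the carbonyl oxygen and whose carbon C1, opposite C2 in the ring, carries a trimethylsilylmethyl group and a hydrogen, while C4 and C8 are methylene carbons flanking C2. As drawn, from left to right, this step is a [2+2] cycloreversion of a cyclobutanone to a ketene and an alkene. The reactant is a single neutral molecule with a four-membered ring of carbon atoms. Its silicon atom bears three methyl groups and stands two bonds from C1, with one methylene carbon between them. The bonds C4-C1 and C8-C2 break, and they share no atom. C4-C1 links a methylene carbon to the substituted ring carbon; C8-C2 links a methylene carbon to the carbonyl carbon. The product side has no connection between atoms that were unconnected in the reactant: C4-C2 rises to a double bond, and C1-C8 rises to a double bond. C2 and C4 end up in the ketene `[CH2:4]=[C:2]=O`, where C2 is doubly bonded both to C4 and to oxygen, and C4 is a terminal methylene carbon. C1 and C8 end up in the alkene `[CH2:8]=[CH:1]C[Si](C)(C)C`, where C8 is the terminal methylene end of the double bond and C1 bears the trimethylsilylmethyl group. Silicon now stands on the allylic carbon of that alkene. Each reaction energy is the difference between the separate, relaxed molecules of the two sides: what the product side has, less what the reactant side has; a single level serves throughout, B3LYP-D3(BJ)/def2-SVP in the gas phase, for geometries and harmonic frequencies too; throughout this class one molecule becomes two. This step's reaction energy: 25.4 kcal/mol in electronic energy, 20.6 kcal/mol with zero-point energy; the correction is -4.8 kcal/mol. Zero-point energy is what vibrations hold even at absolute zero; two molecules made from one have fewer vibrations together than the one had. Over all 8,144 computed steps in which one molecule becomes two, whatever their class, none larger than 24 non-hydrogen atoms, the corrections centre on a median of -3.8 kcal/mol, with four in five between -5.0 kcal/mol and -2.4 kcal/mol; for a step whose class is not counted, that gives: electronic reaction energy less 3.8 kcal/mol, margin 1.4 kcal/mol. -4.6 kcal/mol is the median correction of 53 counted steps of this one class; four in five of them lie from -5.0 kcal/mol to -4.4 kcal/mol; this step's own correction lies inside that range. On a further step of the class the estimate of the reaction energy with zero-point energy is its electronic reaction energy less 4.6 kcal/mol, give or take 0.4 kcal/mol (how far that range reaches from its median); it is the correction's spread that the margin measures: how accurate the reaction energy is at this level is another matter. For this step the count of molecules alone leads to 21.6 kcal/mol, the calculation to 20.6 kcal/mol: a gap of 1.0 kcal/mol, inside the count's margin of 1.4 kcal/mol. Worked with the class's median, 25.4 kcal/mol less 4.6 kcal/mol comes to 20.8 kcal/mol, 0.2 kcal/mol from the computed 20.6 kcal/mol, inside the class's margin of 0.4 kcal/mol; the nearer estimate is the class's.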